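`[H]/[N:5]=[N:1]\[C:7](=C)[C:2](C)=O`

Look at C2-N5 and C2-C7 in `[H]/[N:5]=[N:1]\[C:7](=C)[C:2](C)=O>>C=[C:7]=[N:1][NH:5][C:2](C)=O`: which of the two has to be made, and which has to be broken? The class of this step gathers steps that start from one molecule, drawn from a public data set and recomputed at one level, in each of which, as here, a carbon-nitrogen bond forms, a carbon-carbon bond breaks, a carbon-nitrogen single bond becomes a double bond and a nitrogen-nitrogen double bond becomes a single bond. The class takes in which changing bonds share an atom and leaves out all else in a structure; in size the members go up to 10 non-hydrogen atoms.

What are you looking at in the reactant? It is an open chain with no ring in it. At one end stands N5, which carries a hydrogen and is doubly bonded to N1. N1 has a single bond to C7. C7 has three neighbours: N1, C2 and a terminal methylene group, which is held to C7 by a double bond. C2 is the carbonyl carbon of an acetyl group, so it bears a methyl group and a doubly bonded oxygen, and its fourth bond goes to C7. On which atom does the acetyl group sit in the reactant? On C7. And in the product? On N5, two bonds along the chain from C7. C2-C7 breaks and C2-N5 forms. What happens to the bonds between those two atoms? C7-N1 rises to a double bond, and N1-N5 drops to a single bond. At the saddle point, C2, C7, N1 and N5 form a ring of four atoms. What is new in the product? N5 bears both the hydrogen and the acetyl group, and C7 stands between two double bonds, one to the methylene carbon and one to N1.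

B3LYP-D3(BJ)/def2-SVP for energies, geometries and harmonic frequencies alike, an ideal gas at 298.15 K and 1 atm; in this class one molecule passes through the saddle point, and barriers count from the minimum at the reactant end of the path. A Gibbs free energy of activation adds to the electronic barrier the changes in zero-point energy, thermal enthalpy and, times minus the temperature, entropy. This step has an electronic barrier of 75.8 kcal/mol; in free energy it stands at 73.5 kcal/mol: a correction of -2.3 kcal/mol. By itself the entropy term is -0.1 kcal/mol: on one molecule's way to the saddle point, translation and nearly all rotation stay as they were. Over 31 counted steps of the class: a median correction of -1.6 kcal/mol, -2.7 kcal/mol to -0.6 kcal/mol for four in five; this step's correction lies inside that range. Taking 1.6 kcal/mol off the electronic barrier of each of these steps gave the one in free energy to within 1.1 kcal/mol in at least four cases in five: the margin to keep. Applied here the rule yields 74.2 kcal/mol, the calculation 73.5 kcal/mol; that leaves 0.7 kcal/mol, which is inside the margin.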